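Two bonds have to form in `Brc1ccc([C:4]#[N+:3][CH2-:9])cc1.c1coc([C:1]#[N:2])n1>>Brc1ccc([C:4]2=[N:3][CH2:9][N:2]=[C:1]2c2ncco2)cc1`: C4-C1 and C9-N2. None has to break. As drawn, C1-N2 and N3-C4 are each a triple bond on the left and a double bond on the right.

The step drawn here, read from left to right, is a 1,3-dipolar cycloaddition of a nitrile ylide to a cyano group.

Partner A is `[CH2-:9][N+:3]#[C:4]c1ccc(Br)cc1`, which bears N3, C4 and C9, and partner B is `[N:2]#[C:1]c1ncco1`, which bears C1 and N2. In partner A the formal charges stand on N3, positive, and C9, negative. C4 carries a benzene ring with a bromine atom, C1 carries an oxazole ring, and C9 carries two hydrogens. What has to be known next is whether the path holds an intermediate, how long the new bonds are at the transition state, and what the climb costs.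

Does the path pause anywhere? Along the path the bonds change in one stage, and the saddle point has a single imaginary frequency of 291i cm-1. How long are the two new bonds at that point? The optimised structure has 2.23 Å for C4-C1 and 2.41 Å for C9-N2 at the transition state. For comparison, the calculation has C4-C1 at 1.50 Å at the product end of the path and C9-N2 at 1.45 Å.

Lengths alone leave the electrons out of account, and a second measure is needed. The charges are IAO charges and the bond orders are of Wiberg's kind, in the IAO basis, at B3LYP-D3(BJ)/def2-SVP. How far has each new bond come? The structure carries a bond order of 0.27 for C4-C1 at the transition state and a bond order of 0.22 for C9-N2. The neighbouring bonds carry a bond order of 2.57 for C1-N2 and a bond order of 1.54 for C9-N3. In terms of progress, C4-C1 has made 26% of its change in bond order, and C9-N2 has made 21% of its change in bond order. Where does this place the structure between the two ends of the path? The transition state is early.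

Which partner gives electrons on the way there? Partner A has given up 0.22 e of charge at the transition state, and partner B has taken up 0.22 e of charge at the transition state. What do the frontier orbitals show? Between them, the gap from the HOMO of partner B to the LUMO of partner A at B3LYP-D3(BJ)/def2-SVP, 5.9 eV, is larger than the gap from the HOMO of partner A to the LUMO of partner B at B3LYP-D3(BJ)/def2-SVP, 3.6 eV. And on the atoms of the new bond to nitrogen? At C9 the path goes from -0.27 e on C9 at the reactant end of the path to -0.15 e on C9 at the transition state. At N2 it goes from -0.19 e on N2 at the reactant end of the path to -0.27 e on N2 at the transition state.

Now the energies, and a convention for them: unless something else is named, an energy here is an electronic energy at ωB97X-D/def2-SVP on geometries from B3LYP-D3(BJ)/def2-SVP in the gas phase and a barrier is counted from the separated molecules. What does it cost to bend each partner into shape? Here the electronic distortion energy of partner A at B3LYP-D3(BJ)/def2-SVP in the gas phase, 11.9 kcal/mol, is larger than that of partner B, 7.9 kcal/mol. Against that cost stands an electronic interaction energy of -18.6 kcal/mol between the two distorted partners at the transition state at B3LYP-D3(BJ)/def2-SVP in the gas phase. How high is the climb from the separated molecules? The computed answer is a 3.2 kcal/mol barrier in electronic energy above the separated molecules at ωB97X-D/def2-SVP//B3LYP-D3(BJ)/def2-SVP in the gas phase. And where does the step end? It closes with a reaction energy that comes to -73.5 kcal/mol in electronic energy between the separate, relaxed molecules of the two sides at ωB97X-D/def2-SVP//B3LYP-D3(BJ)/def2-SVP in the gas phase. This step's reaction energy is better taken from ωB97M-V/def2-TZVP, which on the same geometries gives -68.0 kcal/mol.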